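Notes to self, barrier bookkeeping for this one. The ring partner is `COC(=O)[c:9]1nc[cH:8][n:1][n:5]1`: the ester group sits on C9, between N5 and the unlabelled ring nitrogen. C8 carries a hydrogen and is bonded to N1, and N1 is bonded to N5. The other partner is `c1cncc([C:4]#[CH:6])c1`: C4 carries the pyridine ring and C6 carries the terminal hydrogen. The whole step as drawn is `COC(=O)[c:9]1nc[cH:8][n:1][n:5]1.c1cncc([C:4]#[CH:6])c1>>COC(=O)[c:9]1nc[cH:8][cH:6][c:4]1-c1cccnc1.[N:1]#[N:5]`. Reading across the arrow, C9-C4 forms, C8-C6 forms, C9-N5 breaks and N1-C8 breaks, and N1 and N5 leave as dinitrogen.

The step drawn here, read from left to right, is a Diels-Alder reaction of a triazine or pyridazine with an alkyne in which dinitrogen leaves in the same kinetic step. From the saddle point the path followed at this level leads down to the aromatic ring and N2 and passes the bicyclic adduct's geometry without stopping at a minimum.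

Open questions for me: how high is this saddle point, and what does "the barrier" stand for? Which kind of energy is meant, and counted from which starting point? The level is ωB97M-V/def2-TZVP//B3LYP-D3(BJ)/def2-SVP in the gas phase and the energies are given in electronic energy, unless something else is named; a barrier is counted from the separated molecules.

Bare electronic energy comes first. Here the saddle point stands at a 20.8 kcal/mol barrier in electronic energy above the separated molecules at ωB97M-V/def2-TZVP//B3LYP-D3(BJ)/def2-SVP in the gas phase.

What happens as the kind of energy changes? With zero-point energy included, the count comes to a 21.4 kcal/mol barrier in electronic energy with zero-point energy above the separated molecules at ωB97M-V/def2-TZVP//B3LYP-D3(BJ)/def2-SVP in the gas phase. Enthalpy gives a 21.0 kcal/mol barrier in enthalpy above the separated molecules at ωB97M-V/def2-TZVP//B3LYP-D3(BJ)/def2-SVP in the gas phase. The harmonic free energy comes out as a 35.5 kcal/mol barrier in free energy (harmonic, 1 atm) above the separated molecules at ωB97M-V/def2-TZVP//B3LYP-D3(BJ)/def2-SVP in the gas phase. With low modes after Grimme, the free energy comes out as a 36.1 kcal/mol barrier in free energy (low modes after Grimme, 1 atm) above the separated molecules at ωB97M-V/def2-TZVP//B3LYP-D3(BJ)/def2-SVP in the gas phase. The standard state of a dissolved species' free energy is the fixed reference concentration at which each species is taken to stand. In the molar standard state, the harmonic free energy stands at a 33.6 kcal/mol barrier in free energy (harmonic, 1 M) above the separated molecules at ωB97M-V/def2-TZVP//B3LYP-D3(BJ)/def2-SVP in the gas phase. The Grimme version of that figure is a 34.2 kcal/mol barrier in free energy (low modes after Grimme, 1 M) above the separated molecules at ωB97M-V/def2-TZVP//B3LYP-D3(BJ)/def2-SVP in the gas phase.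

Now the zero. The two partners also form a complex, the minimum at the reactant end of the path, and that gives a second starting point. Counted from that complex, the saddle point has a 28.5 kcal/mol barrier in electronic energy above the complex of the two partners at ωB97M-V/def2-TZVP//B3LYP-D3(BJ)/def2-SVP in the gas phase. The enthalpy count from the complex gives a 27.4 kcal/mol barrier in enthalpy above the complex of the two partners at ωB97M-V/def2-TZVP//B3LYP-D3(BJ)/def2-SVP in the gas phase. The molar harmonic free energy from the complex gives a 30.1 kcal/mol barrier in free energy (harmonic, 1 M) above the complex of the two partners at ωB97M-V/def2-TZVP//B3LYP-D3(BJ)/def2-SVP in the gas phase.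

How far apart do the two zeros lie? Counted from the complex of the two partners the barrier in electronic energy at B3LYP-D3(BJ)/def2-SVP in the gas phase is 11.1 kcal/mol higher than counted from the separated molecules. The depth of the complex is no sharp number here: in a double-zeta basis close partners borrow each other's basis functions, and that lowers both the complex and the transition state by a few kcal/mol against the separated molecules.

Where does the step lead? The path ends at a -97.1 kcal/mol reaction energy in electronic energy between the minima at the two ends of the path at ωB97M-V/def2-TZVP//B3LYP-D3(BJ)/def2-SVP in the gas phase. The step also shows a -92.1 kcal/mol reaction energy in electronic energy between the minima at the two ends of the path at B3LYP-D3(BJ)/def2-SVP in the gas phase.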